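Which bonds have to change in `COC(=O)C1CCC[C:5](=[O+:6][O-:3])CCC1>>COC(=O)C1CCC[C:5]2(CCC1)[O:6][O:3]2`? C5-O3 forms, and that is the new bond you are after. C5-O6 drops to a single bond. Now look at what the drawing does to the atoms. On the left, O3 is the end oxygen with the formal negative charge, and O6 stands between it and C5 with the formal positive charge. On the right, both oxygens are bonded to C5 and the formal charges are gone. The ester group appears alike on both sides.

As drawn, from left to right, this step is a closure of a carbonyl oxide to a dioxirane.

So what do you want to know? How high is the barrier of this step? Which kind of energy do you quote for it, and from which zero do you count? One saddle point can carry several numbers, all of them correct, and you need a convention before you quote any of them.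

Unless something else is named, barriers are counted from the reactant at its lowest located minimum and given in electronic energy, in the gas phase, at ωB97M-V/def2-TZVP//B3LYP-D3(BJ)/def2-SVP.

With that settled, the saddle point stands at a barrier that comes to 17.5 kcal/mol above the reactant at its lowest located minimum, in electronic energy at ωB97M-V/def2-TZVP//B3LYP-D3(BJ)/def2-SVP in the gas phase. That is the bare electronic energy. What do you meet as you walk through the other kinds of energy?

The next stop is a barrier that comes to 16.3 kcal/mol above the reactant at its lowest located minimum, in electronic energy with zero-point energy at ωB97M-V/def2-TZVP//B3LYP-D3(BJ)/def2-SVP in the gas phase. Enthalpy comes next, with a barrier that comes to 16.2 kcal/mol above the reactant at its lowest located minimum, in enthalpy at ωB97M-V/def2-TZVP//B3LYP-D3(BJ)/def2-SVP in the gas phase. Free energy brings you to a barrier that comes to 15.9 kcal/mol above the reactant at its lowest located minimum, in free energy (harmonic, 1 atm) at ωB97M-V/def2-TZVP//B3LYP-D3(BJ)/def2-SVP in the gas phase. How does that look as a shift? The barrier, counted from the reactant at its lowest located minimum, falls by 1.6 kcal/mol when free energy (harmonic, 1 atm) takes the place of electronic energy at B3LYP-D3(BJ)/def2-SVP in the gas phase.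

And the low modes? Here the calculation has a barrier that comes to 16.1 kcal/mol above the reactant at its lowest located minimum, in free energy (low modes after Grimme, 1 atm) at ωB97M-V/def2-TZVP//B3LYP-D3(BJ)/def2-SVP in the gas phase.

For dissolved species, the standard state of a free energy is the fixed reference concentration at which every species is taken. Put the harmonic free energy on that footing and you read a barrier that comes to 15.9 kcal/mol above the reactant at its lowest located minimum, in free energy (harmonic, 1 M) at ωB97M-V/def2-TZVP//B3LYP-D3(BJ)/def2-SVP in the gas phase. With the low modes after Grimme, the same footing gives you a barrier that comes to 16.1 kcal/mol above the reactant at its lowest located minimum, in free energy (low modes after Grimme, 1 M) at ωB97M-V/def2-TZVP//B3LYP-D3(BJ)/def2-SVP in the gas phase.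

From where is the barrier counted? Up to now, every count has started at the reactant at its lowest located minimum. The minimum at the reactant end of the path is a starting point of its own, and from there you get a barrier that comes to 19.1 kcal/mol above the minimum at the reactant end of the path, in electronic energy at ωB97M-V/def2-TZVP//B3LYP-D3(BJ)/def2-SVP in the gas phase.

Where does the step lead?

The step has a reaction energy that comes to -17.9 kcal/mol between the minima at the two ends of the path, in electronic energy at B3LYP-D3(BJ)/def2-SVP in the gas phase.

The step also has a reaction energy that comes to -22.0 kcal/mol between the minima at the two ends of the path, in electronic energy at ωB97M-V/def2-TZVP//B3LYP-D3(BJ)/def2-SVP in the gas phase.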